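Two bonds have to be made in `C/[N+:3]([O-:5])=[CH:2]/C1CC1.CN(C)[C:1]#[N:9]>>CN(C)[C:1]1=[N:9][C@H:2](C2CC2)[N:3](C)[O:5]1`: C2-N9 and O5-C1. No bond is drawn as broken outright. C2-N3 drops to a single bond, and N9-C1 is drawn triple on the left and double on the right. The ring of the product holds five atoms: C1, N9, C2, N3 and O5. As drawn, from left to right, this step is a 1,3-dipolar cycloaddition of a nitrone to a cyano group.

What has to be known before anyone quotes a barrier for this step? Which kind of energy is meant? Counted from where? A figure that leaves these questions open tells a careful reader very little. For a start, unless the sentence names something else, read every energy as electronic energy at ωB97M-V/def2-TZVP on geometries from B3LYP-D3(BJ)/def2-SVP in the gas phase and every barrier as measured from the separated molecules. On those terms the saddle point carries a barrier of 9.9 kcal/mol in electronic energy above the separated molecules at ωB97M-V/def2-TZVP//B3LYP-D3(BJ)/def2-SVP in the gas phase.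

Is the bare electronic figure enough? Zero-point energy is the vibrational energy that a molecule keeps even in its lowest vibrational state. With that term included, the step shows a barrier of 11.3 kcal/mol in electronic energy with zero-point energy above the separated molecules at ωB97M-V/def2-TZVP//B3LYP-D3(BJ)/def2-SVP in the gas phase. Turning to enthalpy, the saddle point stands at a barrier of 10.6 kcal/mol in enthalpy above the separated molecules at ωB97M-V/def2-TZVP//B3LYP-D3(BJ)/def2-SVP in the gas phase. And what of free energy? Here the calculation arrives at a barrier of 24.6 kcal/mol in free energy (harmonic, 1 atm) above the separated molecules at ωB97M-V/def2-TZVP//B3LYP-D3(BJ)/def2-SVP in the gas phase. Handled after Grimme, the low modes give a barrier of 25.1 kcal/mol in free energy (low modes after Grimme, 1 atm) above the separated molecules at ωB97M-V/def2-TZVP//B3LYP-D3(BJ)/def2-SVP in the gas phase. The standard state has to be named as well. Harmonic modes at the other standard state bring a barrier of 22.7 kcal/mol in free energy (harmonic, 1 M) above the separated molecules at ωB97M-V/def2-TZVP//B3LYP-D3(BJ)/def2-SVP in the gas phase. The Grimme treatment at that standard state brings a barrier of 23.2 kcal/mol in free energy (low modes after Grimme, 1 M) above the separated molecules at ωB97M-V/def2-TZVP//B3LYP-D3(BJ)/def2-SVP in the gas phase.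

All of these count from the separated molecules. Is that the right zero? The two molecules also form a complex, and that complex offers a second zero for the count. From there the saddle point lies at a barrier of 19.3 kcal/mol in electronic energy above the complex of the two partners at ωB97M-V/def2-TZVP//B3LYP-D3(BJ)/def2-SVP in the gas phase. In free energy, the same complex gives a barrier of 22.6 kcal/mol in free energy (harmonic, 1 atm) above the complex of the two partners at ωB97M-V/def2-TZVP//B3LYP-D3(BJ)/def2-SVP in the gas phase. How far apart do the two zeros lie? Counted from the complex of the two partners the barrier in electronic energy at B3LYP-D3(BJ)/def2-SVP in the gas phase is 12.4 kcal/mol higher than counted from the separated molecules. The depth of the complex is no sharp number here: in a double-zeta basis close partners borrow each other's basis functions, and that lowers both the complex and the transition state by a few kcal/mol against the separated molecules.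

Where does the step lead once the ring has closed? The path closes with a reaction energy that comes to -21.9 kcal/mol in electronic energy between the minima at the two ends of the path at B3LYP-D3(BJ)/def2-SVP in the gas phase. The same path shows a reaction energy that comes to -26.9 kcal/mol in electronic energy between the minima at the two ends of the path at ωB97M-V/def2-TZVP//B3LYP-D3(BJ)/def2-SVP in the gas phase.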